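`COC[C:3](=[O:7])/[CH:1]=[CH:8]\[O:6][Si:2](C)(C)C`

A trimethylsilyl group on O6 and a methoxymethyl group on the carbonyl carbon C3 are the groups at the reacting atoms in `COC[C:3](=[O:7])/[CH:1]=[CH:8]\[O:6][Si:2](C)(C)C>>COC/[C:3]([O:7][Si:2](C)(C)C)=[CH:1]/[CH:8]=[O:6]`. The step drawn here, read from left to right, is a 1,5-shift of a silyl group between the two oxygens of a silyl enol ether of a 1,3-dicarbonyl compound.

In the reactant, the carbon chain runs from the methoxymethyl group through C3 to C1 and C8. C3 holds a double bond to O7 and a single bond to C1. C1 and C8 each bear one hydrogen and share a carbon-carbon double bond, and C8 holds O6 by a single bond. O6 is in turn bonded to Si2, which bears three methyl groups. The double bond between C1 and C8 is drawn cis: C3 on C1 and O6 on C8 stand on the same side. Three carbons, C3, C1 and C8, lie between the two oxygens O7 and O6, and O7 is bonded to C3 alone. Both molecules are neutral. The methoxymethyl group stays on C3 on both sides of the arrow, and the three methyl groups stay on Si2.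

At silicon, O7-Si2 forms and O6-Si2 breaks. Si2 still bears three methyl groups and one oxygen. Along the chain, C8-O6 rises to a double bond and C1-C8 drops to a single bond. C8 is now an aldehyde carbon bearing one hydrogen. C3-C1 rises to a double bond and O7-C3 drops to a single bond. O7 is now a silyl ether oxygen on C3, and the new double bond has the methylene carbon on C3 and C8 on C1 drawn trans.

Counted from the reactant at its lowest located minimum; in this class one molecule passes through the saddle point; all at B3LYP-D3(BJ)/def2-SVP, geometries and harmonic frequencies too, as an ideal gas at 298.15 K and 1 atm. Added here are the changes in zero-point energy and thermal enthalpy and the entropy term, which is minus the temperature times the change in entropy. A correction of +2.2 kcal/mol leads from 11.3 kcal/mol in electronic energy to 13.5 kcal/mol in free energy. The entropy term alone comes to +3.0 kcal/mol: a single molecule keeps its translation and nearly all its rotation on the way to the saddle point. In the 106 reactions counted for this class the median correction is +1.2 kcal/mol, four in five from +0.4 kcal/mol to +2.2 kcal/mol; here it lies at the upper end of that range. For a further reaction of the class: its electronic barrier plus 1.2 kcal/mol, margin 1.0 kcal/mol: enough in at least four of five counted reactions. 11.3 kcal/mol plus 1.2 kcal/mol makes 12.5 kcal/mol; computed: 13.5 kcal/mol; the gap, 1.0 kcal/mol, lies inside the margin.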